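Question: for the rearrangement `CC[C:5]([O:1][CH2:4][CH:3]=[CH2:9])=[CH2:8]>>CC[C:5](=[O:1])[CH2:8][CH2:9][CH:3]=[CH2:4]` through a boat-shaped ring of six reacting atoms, how high is the barrier, how long are the two partial bonds at the saddle point, and where along the change does the saddle point lie?

The forecaster thought at once of a shift in which the six atoms O1, C5, C8, C9, C3 and C4 would act as one cyclic array. It reasoned that the carbonyl group of the product should supply the driving force. For the barrier, the forecaster reasoned from the unsubstituted ether in a chair arrangement and expected the boat to cost several units of energy on top of that. The forecaster argued that eclipsing and an unfavourable contact between the inner carbons of the two pi systems, C5 and C3, should be the source of this extra cost. The ethyl group on C5 was expected to give a small relief, since the forecaster thought that an alkyl group there would support the positive character building on C5 as the carbonyl group develops. For the geometry, the forecaster pictured a saddle point in which the breaking of the carbon-oxygen bond would run beyond the making of the carbon-carbon bond. It reasoned that the boat should have both partial bonds a little stretched against the chair. The forecaster judged that both bonds would stand roughly midway in bond order despite the release of energy, and it concluded that the saddle point should be central.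

Now the answer from the calculation, starting with what the drawn structures require. In the reactant `CC[C:5]([O:1][CH2:4][CH:3]=[CH2:9])=[CH2:8]` the allyl group hangs on O1 through C4, and C5 carries the ethyl group and the methylene end C8. On the way to `CC[C:5](=[O:1])[CH2:8][CH2:9][CH:3]=[CH2:4]` C8-C9 forms and O1-C4 breaks. C5-O1 rises to a double bond and so does C4-C3, while C8-C5 drops to a single bond and so does C3-C9.

The geometry comes next. The new carbon-carbon contact appears in the optimised saddle point as C8-C9 at 2.39 Å at the transition state, on its way to C8-C9 at 1.53 Å at the product end of the path. The blind forecast of 2.30 Å for C8-C9 at the transition state is 0.09 Å shorter than the calculated value and counts as a hit. The ether bond starts as O1-C4 at 1.42 Å at the reactant end of the path and the saddle point has O1-C4 at 1.94 Å at the transition state. On this second distance, the forecast of 1.93 Å for O1-C4 is 0.01 Å shorter than the calculated value and counts as a hit.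

For the energies a convention is needed: the level is PBE0-D3(BJ)/def2-TZVP//B3LYP-D3(BJ)/def2-SVP in the gas phase and the energies are given in electronic energy, unless something else is named; a barrier is counted from the reactant at its lowest located minimum. The climb from the ether to the boat comes out as a barrier of 32.7 kcal/mol in electronic energy above the reactant at its lowest located minimum at PBE0-D3(BJ)/def2-TZVP//B3LYP-D3(BJ)/def2-SVP in the gas phase. The blind forecast of 34.5 kcal/mol for the barrier in electronic energy above the reactant at its lowest located minimum at PBE0-D3(BJ)/def2-TZVP//B3LYP-D3(BJ)/def2-SVP in the gas phase lies 1.8 kcal/mol over the calculated value and counts as a hit.

The remaining point is the position of the saddle point along the change. For what comes next, bond orders are Wiberg bond orders in the IAO basis and charges are IAO charges, at B3LYP-D3(BJ)/def2-SVP. The computed structure shows C8-C9 with a bond order of 0.31 at the transition state and O1-C4 with a bond order of 0.42. Expressed as progress, C8-C9 stands at 30% of its change in bond order, and O1-C4 stands at 56% of its change in bond order. On average the two forming and breaking bonds stand at 43% of their change in bond order. As to the position, the blind forecast that the transition state would be central holds: the transition state is central.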